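When a diazo carbon and its terminal nitrogen both reach for the two ends of one double bond, which of the two new bonds has come further at the saddle point?

The drawn reaction is `CC(=O)[CH:4]=[N+:7]=[N-:8].C[C:5](CO)=[CH2:1]>>CC(=O)[C@H:4]1[N:7]=[N:8][CH2:1][C@@:5]1(C)CO`. To name the two molecules, partner A is `CC(=O)[CH:4]=[N+:7]=[N-:8]`, which bears C4, N7 and N8, and partner B is `[CH2:1]=[C:5](C)CO`, which bears C1 and C5. In partner A an acetyl group sits on C4. In partner B a methyl group and a hydroxymethyl group sit on C5, while C1 is a plain methylene end.

What has to change? C4-C5 forms and N8-C1 forms, and the product is a ring of five atoms. C5-C1 drops to a single bond, and so does C4-N7.

How long are the two new contacts at the saddle point? The optimised structure, where the reacting atoms form a ring of five atoms and the acetyl carbonyl group is s-trans to the reacting C4-N7 double bond, has 2.29 Å for C4-C5 and 2.14 Å for N8-C1 at the transition state. At the other end stand C4-C5 measuring 1.56 Å at the product end of the path and N8-C1 measuring 1.48 Å.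

Lengths of a carbon-carbon and a nitrogen-carbon contact are unlike things, and bond orders give a common scale. For what comes next, bond orders are Wiberg bond orders in the IAO basis and charges are IAO charges, at B3LYP-D3(BJ)/def2-SVP. On that scale C4-C5 has made 35% of its change in bond order at the transition state, and N8-C1 has made 39% of its change in bond order. The verdict of the calculation is that at the transition state, N8-C1 and C4-C5 are about equally far along.

Where between the two ends does this point lie? As computed, the saddle point is early, and the path has a single stage.

Which partner gives electrons to the other? The fragment charges come out as a net charge of -0.01 e on partner A at the transition state and a net charge of 0.01 e on partner B at the transition state.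

What does bending each partner into shape cost? A word on convention is due: unless something else is named, an energy here is an electronic energy at ωB97M-V/def2-TZVP on geometries from B3LYP-D3(BJ)/def2-SVP in the gas phase, and a barrier is counted from the separated molecules. The calculation finds that the electronic distortion energy of partner B at B3LYP-D3(BJ)/def2-SVP in the gas phase, 13.1 kcal/mol, is smaller than that of partner A, 27.2 kcal/mol. Against this stands an electronic interaction energy of -27.1 kcal/mol between the two distorted partners at the transition state at B3LYP-D3(BJ)/def2-SVP in the gas phase.

How high is the climb, then? The computed answer is a barrier in electronic energy above the separated molecules at ωB97M-V/def2-TZVP//B3LYP-D3(BJ)/def2-SVP in the gas phase that comes to 19.6 kcal/mol.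

And where does the step end? The ring closure finishes with a reaction energy in electronic energy between the separate, relaxed molecules of the two sides at ωB97M-V/def2-TZVP//B3LYP-D3(BJ)/def2-SVP in the gas phase that comes to -32.4 kcal/mol.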